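`C[S@@:1](=[O:7])[CH2:3][CH:6]1CCCC1>>C[S:1][OH:7].C1CC[C:6](=[CH2:3])C1`

`CO[C@H:6](C)[CH2:3][S@:1](C)=[O:7]>>CO[C:6](C)=[CH2:3].C[S:1][OH:7]`

As drawn, from left to right, either reaction is a sulfoxide syn elimination.

The single change between the two structures lies in the alkyl group on S1, which is a cyclopentylmethyl group in the cyclopentylmethyl member and a 2-methoxypropyl group in the 2-methoxypropyl member. Each reactant is a sulfoxide in which S1 carries a methyl group, O7 and the methylene carbon C3, and C3 is joined to C6. In both reactions H6-O7 forms, H6-C6 breaks and C3-S1 breaks, C6-C3 rises to a double bond, and S1-O7 drops to a single bond. The varied part sits on C6, the carbon whose bond to H6 breaks. In the cyclopentylmethyl member C6 is a ring atom. That ring has five carbon atoms. In the 2-methoxypropyl member C6 bears a methyl group and a methoxy group. Both reactions give one sulfur product, with S1 bonded to the methyl group and O7, and the former H6 on O7. The alkene partner is methylenecyclopentane for the cyclopentylmethyl member and an enol ether for the 2-methoxypropyl member.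

For either member a barrier is the height above the reactant at its lowest located minimum; the barriers are told in electronic energy, in the gas phase; one set of geometries, from B3LYP-D3(BJ)/def2-SVP, serves both levels; no lower barrier is named where the two lie within 1.0 kcal/mol. At M06-2X/def2-TZVP, the cyclopentylmethyl member has a barrier of 36.0 kcal/mol and the 2-methoxypropyl member one of 38.2 kcal/mol; between the two lies a gap of 2.2 kcal/mol, the cyclopentylmethyl member being the lower. At ωB97M-V/def2-TZVP one finds a barrier of 37.4 kcal/mol for the cyclopentylmethyl member and of 39.7 kcal/mol for the 2-methoxypropyl member, a gap of 2.3 kcal/mol with the cyclopentylmethyl member as the lower. The cyclopentylmethyl member's barrier moves by +1.4 kcal/mol from M06-2X/def2-TZVP to ωB97M-V/def2-TZVP, the 2-methoxypropyl member's by +1.5 kcal/mol; with its sign, as the 2-methoxypropyl member's barrier less the cyclopentylmethyl member's, the gap reads +2.2 kcal/mol and then +2.3 kcal/mol: a move of 0.1 kcal/mol. Across 72 counted pairs of 66 reactions in this class, the median size of a barrier's move is 1.7 kcal/mol, that of a gap's move 0.1 kcal/mol; 0.4 kcal/mol or less holds for eight of ten gaps; among the 55 pairs with a called gap at M06-2X/def2-TZVP the order is the same at ωB97M-V/def2-TZVP for 55, the other way round for none and too close to call for none; this pair is one of those counted. Where a further pair of the class comes in, the estimate of the gap at ωB97M-V/def2-TZVP is the gap at M06-2X/def2-TZVP, to within 0.4 kcal/mol in eight cases of ten; the barriers themselves move at least twice as far: 1.7 kcal/mol in the median against 0.1 kcal/mol; the 0.4 kcal/mol comes from the spread of the gaps' moves and holds nothing of the error of either level. The gap of this pair moves by 0.1 kcal/mol, which lies within the 0.4 kcal/mol of eight in ten; the order of the two holds, with the cyclopentylmethyl member the lower at M06-2X/def2-TZVP as at ωB97M-V/def2-TZVP.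

How often such an estimate holds was counted on some computed cases of the class; for further cases it may hold less often.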